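The forecaster could see the drawn structures, the bonds that change, the level, the medium and what was asked; it could see no number from the calculation. The reaction as drawn is `COc1ccccc1[C:8]1=[CH:1][CH2:4][O:2][S@@:7](=O)[CH2:5]1>>COc1ccccc1[C:8]([CH:1]=[CH2:4])=[CH2:5].O=[S:7]=[O:2]`.

The step drawn here, read from left to right, is a retro-hetero-Diels-Alder loss of sulfur dioxide from a sultine to a diene.

The reactant is a six-membered ring built from C8, C1, C4, O2, S7 and C5. C8 and C1 share the ring double bond, C4 is joined to O2, and C5 is joined to S7. S7 also carries a second oxygen outside the ring, and C8 carries an aryl group with a methoxy group at its ortho position. Two bonds break, C5-S7 and C4-O2. As drawn, C8-C1 drops to a single bond, C1-C4 and C5-C8 each rise to a double bond, and O2-S7 rises to a double bond. What departs is `O=S=O`, and what remains is the diene `C=CC(=C)c1ccccc1OC`.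

The forecaster reasoned that both breaking bonds were weak beside carbon-carbon bonds. It argued that the released small molecule and the gain in entropy would drive the extrusion. The forecaster thought that the aryl group on C8 would conjugate with the developing diene and would lower the barrier somewhat. The forecaster inferred a figure for the free-energy barrier from this aryl stabilization and the entropic assistance. For the geometry, the forecaster assumed normal single-bond lengths for the carbon-oxygen and carbon-sulfur bonds as starting values. It pictured each bond stretched by a like amount at the transition state. It concluded that such stretching would mark a transition state midway between reactant and fragments.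

The calculation locates a saddle point with a single imaginary frequency of 363i cm-1. For the motion itself, C5-S7 makes up 22% of the stretching of the two breaking bonds in the imaginary mode, and C4-O2 makes up 78% of the stretching of the two breaking bonds in the imaginary mode.

The lengths of the two breaking bonds are the next thing to compare. On the sulfur side, the optimised structures have C5-S7 measuring 1.84 Å at the reactant end of the path and C5-S7 measuring 2.21 Å at the transition state. The forecast of 2.35 Å for C5-S7 was 0.14 Å too long, which counts as a hit. The oxygen side of the ring has C4-O2 measuring 1.43 Å at the reactant end of the path and then C4-O2 measuring 2.00 Å at the transition state. The forecast of 2.15 Å for C4-O2 was 0.15 Å too long, which counts as a hit.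

Electronic measures give a second view of the same path. By bond order is meant the Wiberg bond order in the IAO basis, by charge the IAO charge, at B3LYP-D3(BJ)/def2-SVP. For the ring oxygen the path shows O2 with a charge of -0.56 e at the reactant end of the path and then O2 with a charge of -0.70 e at the transition state. For the sulfur it shows S7 with a charge of 1.24 e at the reactant end of the path and then S7 with a charge of 1.27 e at the transition state. Within the carbon frame, the transition state has C5-C8 with a bond order of 1.31, C1-C4 with a bond order of 1.46 and C8-C1 with a bond order of 1.38. The link between sulfur and the ring oxygen stands with O2-S7 with a bond order of 1.10. The two breaking bonds appear with C5-S7 with a bond order of 0.45 and C4-O2 with a bond order of 0.38. C5-S7 stands at 50% of its change in bond order, and C4-O2 stands at 60% of its change in bond order. The two breaking bonds have made 55% of their change in bond order on average. The blind forecast that the transition state would be central holds: this is a central transition state.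

The energies remain. Energies are given in free energy (low modes after Grimme, 1 atm) at ωB97M-V/def2-TZVP//B3LYP-D3(BJ)/def2-SVP in the gas phase, unless something else is named, and a barrier is counted from the reactant at its lowest located minimum. The overall step has a reaction energy in free energy (low modes after Grimme, 1 atm) between the separate, relaxed molecules of the two sides at ωB97M-V/def2-TZVP//B3LYP-D3(BJ)/def2-SVP in the gas phase that comes to -5.9 kcal/mol. A further question is how far a surrounding medium enters. Going from the gas phase to the SMD (solvation model based on density) continuum model of acetonitrile at B3LYP-D3(BJ)/def2-SVP, in electronic energy, moves the barrier, counted from the reactant at its lowest located minimum, by 0.8 kcal/mol, which counts as about the same. Going from the gas phase to the SMD (solvation model based on density) continuum model of toluene at B3LYP-D3(BJ)/def2-SVP, in electronic energy, moves the barrier, counted from the reactant at its lowest located minimum, by 0.7 kcal/mol, which counts as about the same. The height of the step itself can now be stated. The barrier in free energy (low modes after Grimme, 1 atm) above the reactant at its lowest located minimum in the gas phase, always with the saddle point and the minima on both sides as optimised at B3LYP-D3(BJ)/def2-SVP, comes to 18.0 kcal/mol at B3LYP-D3(BJ)/def2-SVP, 19.6 kcal/mol at B3LYP/6-31G(d), 25.4 kcal/mol at M06-2X/6-311+G(d,p), 23.8 kcal/mol at M06-2X/def2-TZVP and 23.3 kcal/mol at ωB97M-V/def2-TZVP. The blind forecast of 24.0 kcal/mol for the barrier in free energy (low modes after Grimme, 1 atm) above the reactant at its lowest located minimum at ωB97M-V/def2-TZVP//B3LYP-D3(BJ)/def2-SVP in the gas phase was 0.7 kcal/mol too high, which counts as a hit.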